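Begin with what the drawing itself can vouch for. The diene `C/[CH:4]=[CH:2]/[CH:6]=[CH:8]/Cl` carries a methyl group on C4 and a chlorine on C8, its two ends, with C2 and C6 between them. The aldehyde `Fc1cc(F)cc([CH:3]=[O:7])c1` carries a difluorophenyl ring on C3, the carbon of its carbonyl group, and O7 is the oxygen bonded to that carbon.

What has to be settled is which end of the diene takes which end of the carbonyl group. One way, C4-C3 and C8-O7 form; this connectivity belongs to paths 1 and 2, which lead to `C[C@@H:4]1[CH:2]=[CH:6][C@H:8](Cl)[O:7][C@@H:3]1c1cc(F)cc(F)c1` and `C[C@@H:4]1[CH:2]=[CH:6][C@H:8](Cl)[O:7][C@H:3]1c1cc(F)cc(F)c1`. The other way, C8-C3 and C4-O7 form, as drawn in `C/[CH:4]=[CH:2]/[CH:6]=[CH:8]/Cl.Fc1cc(F)cc([CH:3]=[O:7])c1>>C[C@@H:4]1[CH:2]=[CH:6][C@H:8](Cl)[C@@H:3](c2cc(F)cc(F)c2)[O:7]1`; this connectivity belongs to paths 3 and 4, which lead to `C[C@H:4]1[CH:2]=[CH:6][C@@H:8](Cl)[C@@H:3](c2cc(F)cc(F)c2)[O:7]1` and `C[C@@H:4]1[CH:2]=[CH:6][C@H:8](Cl)[C@@H:3](c2cc(F)cc(F)c2)[O:7]1`. Within each pair the same bonds form, and the shape tells the members apart: path 1 and path 3 are endo, path 2 and path 4 are exo. On all four paths the reacting atoms form a ring of six atoms at the transition state. In every product C2-C6 rises to a double bond and C2-C4, C6-C8 and C3-O7 drop to single bonds.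

From these structures the forecaster reasoned that the methyl group would make C4 the richer end of the diene and that the chlorine would leave C8 the poorer end. The forecaster reasoned that the electrophilic C3 should seek C4 and that the nucleophilic oxygen should meet C8. It argued that paths 1 and 2 would align the charges and that paths 3 and 4 would be mismatched. The endo arrangement was expected to be the lower one in each pair. The forecaster expected that the barriers would rise from path 1 through path 2 and path 3 to path 4.

Energies are given in electronic energy at ωB97M-V/def2-TZVP//B3LYP-D3(BJ)/def2-SVP in the gas phase and a barrier is counted from the separated molecules, unless something else is named. The blind forecast that the barriers would rise in the order path 1, path 2, path 3 and path 4 does not hold: in rising order of the barrier in electronic energy above the separated molecules at ωB97M-V/def2-TZVP//B3LYP-D3(BJ)/def2-SVP in the gas phase: path 3, 20.5 kcal/mol; path 4, 22.9 kcal/mol, and path 1, 23.0 kcal/mol, about the same; path 2, 25.9 kcal/mol.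

How wide a spread is that? The series covers a range of 5.4 kcal/mol between the lowest and the highest value of the barrier in electronic energy above the separated molecules at ωB97M-V/def2-TZVP//B3LYP-D3(BJ)/def2-SVP in the gas phase in the series. Paths 3 and 4 make the same bonds, and their shape is what tells them apart. Do they part? Path 3 is favoured over path 4, of the paths computed, and the barrier in electronic energy above the separated molecules at ωB97M-V/def2-TZVP//B3LYP-D3(BJ)/def2-SVP in the gas phase of path 3 lies 2.4 kcal/mol below that of path 4.

Next question: how far have the new bonds come at the saddle point? The bond orders are of Wiberg's kind, in the IAO basis and the charges are IAO charges, at B3LYP-D3(BJ)/def2-SVP. The transition state is central in all four paths. Take the two paths that join C3 to C8. C8-C3 has made 46% of its change in bond order at the transition state of path 3, and C4-O7 has made 44% of its change in bond order. Is either bond out in front there? At the transition state of path 3, C8-C3 and C4-O7 are about equally far along. The exo partner can be put to the same test: C8-C3 has made 43% of its change in bond order at the transition state of path 4, and C4-O7 has made 44% of its change in bond order. C4-O7 and C8-C3 are about equally far along at the transition state of path 4. Now the two paths that join C3 to C4. C4-C3 has made 48% of its change in bond order at the transition state of path 1, and C8-O7 has made 39% of its change in bond order. C4-C3 has made 46% of its change in bond order at the transition state of path 2, and C8-O7 has made 40% of its change in bond order.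

Where does the charge sit at these saddle points? Take one path of each connectivity. The carbonyl atoms come to 0.15 e on C3 at the transition state of path 3 and -0.45 e on O7. The diene ends show -0.16 e on C8 and 0.05 e on C4. For the other connectivity the carbonyl atoms come to 0.14 e on C3 at the transition state of path 1 and -0.44 e on O7. The diene ends there show -0.12 e on C4 and 0.00 e on C8.

And the products themselves, how do they compare? In rising order of the reaction energy in electronic energy between the separate, relaxed molecules of the two sides at ωB97M-V/def2-TZVP//B3LYP-D3(BJ)/def2-SVP in the gas phase: path 2, -28.9 kcal/mol; path 3, -26.3 kcal/mol, and path 4, -25.8 kcal/mol, about the same; path 1, -23.4 kcal/mol.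

How do the barriers look at the level of the geometries? That level gives a barrier on path 3 of 15.4 kcal/mol in electronic energy above the separated molecules at B3LYP-D3(BJ)/def2-SVP in the gas phase. Next comes a barrier on path 4 of 17.3 kcal/mol in electronic energy above the separated molecules at B3LYP-D3(BJ)/def2-SVP in the gas phase. Then comes a barrier on path 1 of 18.6 kcal/mol in electronic energy above the separated molecules at B3LYP-D3(BJ)/def2-SVP in the gas phase. Beside these stands a barrier on path 2 of 21.3 kcal/mol in electronic energy above the separated molecules at B3LYP-D3(BJ)/def2-SVP in the gas phase.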